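How high is the barrier of this step, and what exactly does that number stand for?

Let us begin with the groups around the reacting atoms in `c1ccc([N+:8](=[CH2:2])[O-:7])cc1.c1csc([C:3]#[CH:6])c1>>c1ccc([N:8]2[CH2:2][CH:6]=[C:3](c3cccs3)[O:7]2)cc1`. On the left, a phenyl ring sits on N8, and N8 also carries O7 and the methylene carbon C2. The alkyne has a thiophene ring on C3, while C6 is the terminal carbon with one hydrogen. On the right, C2-C6 and O7-C3 are new bonds, C3-C6 drops from a triple to a double bond, and C2-N8 drops to a single bond. The atoms C2, C6, C3, O7 and N8 now make a ring of five, with the thiophene ring on C3 and the phenyl ring on N8.

As drawn, from left to right, this step is a 1,3-dipolar cycloaddition of a nitrone to an alkyne.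

What might one say from the structures alone? The forecaster reasoned that an alkyne should be a bit less reactive toward a nitrone than an alkene. It judged a nitrone with an aryl group on nitrogen to be a moderate dipole. It inferred its figure for the barrier from these two points. For the whole step, the forecaster argued that trading two pi bonds for two sigma bonds should be strongly favourable. It expected a greater gain than with an alkene because the product keeps a conjugated double bond. It thought that leaving the linear geometry of the alkyne would add to that gain.

Now for the calculation, and for what its barrier means. Unless something else is named, an energy here is an electronic energy at ωB97M-V/def2-TZVP on geometries from B3LYP-D3(BJ)/def2-SVP in the gas phase and a barrier is counted from the separated molecules. For this saddle point the calculation gives a 10.4 kcal/mol barrier above the separated molecules, in electronic energy at ωB97M-V/def2-TZVP//B3LYP-D3(BJ)/def2-SVP in the gas phase. On the height of the saddle point, the blind forecast of 14.0 kcal/mol for the barrier in electronic energy above the separated molecules at ωB97M-V/def2-TZVP//B3LYP-D3(BJ)/def2-SVP in the gas phase lies 3.6 kcal/mol over the calculated value.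

That number belongs to one set of choices, and the same saddle point can carry others, all correct. Keeping the structures of the saddle point and of the minima on both sides as B3LYP-D3(BJ)/def2-SVP gave them, the barrier in electronic energy above the separated molecules in the gas phase is 3.8 kcal/mol at B3LYP-D3(BJ)/def2-SVP, 7.7 kcal/mol at B3LYP-D3(BJ)/def2-TZVP, 6.3 kcal/mol at PBE0-D3(BJ)/def2-TZVP, 10.4 kcal/mol at ωB97X-D/6-311+G(d,p) and 10.4 kcal/mol at ωB97M-V/def2-TZVP. Each of these can also be read against the level of the geometries themselves. In electronic energy in the gas phase, the change from B3LYP-D3(BJ)/def2-SVP to B3LYP-D3(BJ)/def2-TZVP//B3LYP-D3(BJ)/def2-SVP raises the barrier, counted from the separated molecules, by 3.9 kcal/mol. Next in line, in electronic energy in the gas phase, the change from B3LYP-D3(BJ)/def2-SVP to PBE0-D3(BJ)/def2-TZVP//B3LYP-D3(BJ)/def2-SVP raises the barrier, counted from the separated molecules, by 2.5 kcal/mol. And for the third comparison, in electronic energy in the gas phase, the change from B3LYP-D3(BJ)/def2-SVP to ωB97X-D/6-311+G(d,p)//B3LYP-D3(BJ)/def2-SVP raises the barrier, counted from the separated molecules, by 6.6 kcal/mol.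

The surrounding medium is the remaining choice on our list. The barrier, counted from the separated molecules, rises by 1.6 kcal/mol on the way from the gas phase into a conductor-like polarizable continuum model of acetonitrile, at B3LYP-D3(BJ)/def2-SVP, in electronic energy. With the second model of that solvent, the barrier, counted from the separated molecules, moves by 1.0 kcal/mol on the way from the gas phase into the SMD (solvation model based on density) continuum model of acetonitrile, at B3LYP-D3(BJ)/def2-SVP, in electronic energy: the two values count as about the same. Turning to the other solvent, the barrier, counted from the separated molecules, moves by 1.0 kcal/mol on the way from the gas phase into a conductor-like polarizable continuum model of toluene, at B3LYP-D3(BJ)/def2-SVP, in electronic energy: the two values count as about the same. And with its second model, the barrier, counted from the separated molecules, moves by 1.0 kcal/mol on the way from the gas phase into the SMD (solvation model based on density) continuum model of toluene, at B3LYP-D3(BJ)/def2-SVP, in electronic energy: the two values count as about the same.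

That leaves the question of where the step leads. The path has a -48.1 kcal/mol reaction energy between the minima at the two ends of the path, in electronic energy at ωB97M-V/def2-TZVP//B3LYP-D3(BJ)/def2-SVP in the gas phase. The step shows a -54.1 kcal/mol reaction energy between the separate, relaxed molecules of the two sides, in electronic energy at ωB97M-V/def2-TZVP//B3LYP-D3(BJ)/def2-SVP in the gas phase. Beside these stands a -45.8 kcal/mol reaction energy between the minima at the two ends of the path, in electronic energy at B3LYP-D3(BJ)/def2-SVP in the gas phase. The blind forecast of -36.0 kcal/mol for the reaction energy in electronic energy between the separate, relaxed molecules of the two sides at ωB97M-V/def2-TZVP//B3LYP-D3(BJ)/def2-SVP in the gas phase lies 18.1 kcal/mol over the calculated value.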